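Start at the reactant end of the path, before any bond has started to change. The molecule there is `CC[C:5]1=[CH:7][C@H:2]2[CH2:10][CH2:11][C@@H:4]1[C:1](C#N)=[C:8]2C#N`. Its two bridgehead carbons are C2 and C4, each bearing one hydrogen, and three bridges of two carbons run between them. One bridge is C7 and C5, joined by a double bond. A second is C8 and C1, also joined by a double bond. The third is C10 and C11, two methylene carbons joined by a single bond.

Where does the path end? The step as drawn is `CC[C:5]1=[CH:7][C@H:2]2[CH2:10][CH2:11][C@@H:4]1[C:1](C#N)=[C:8]2C#N>>CC[c:5]1[cH:7][cH:2][c:8](C#N)[c:1](C#N)[cH:4]1.[CH2:10]=[CH2:11]`. One molecule goes in and two come out.

The step drawn here, read from left to right, is a retro-Diels-Alder loss of an alkene from a bicyclooctadiene to an arene.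

Which bonds are drawn as breaking? There are two, C2-C10 and C4-C11, and they are the two links that tie the saturated bridge to the bridgeheads. C2-C10 breaks and C4-C11 breaks. The drawing shows no bond forming between atoms that were apart.

What becomes of the two carbons that leave? C10 and C11 depart as ethene, and C11-C10 rises to a double bond. Each of them keeps its two hydrogens.

What becomes of the carbons left behind? C2, C7, C5, C4, C1 and C8 make up the ring of the arene. C2-C7, C2-C8, C5-C4 and C4-C1 each gain double-bond character. C7-C5 and C1-C8 give up double-bond character and end as bonds of that ring. No hydrogen moves: C2, C4 and C7 each keep theirs in the arene.

What stands on and beside the reacting atoms? C10 and C11 bear hydrogens and no other group. C2 and C4 also bear no group beyond their hydrogen, and the substituents sit one atom away. C1 and C8 each bear a cyano group, with C8 bonded to C2 and C1 bonded to C4. C5 bears the ethyl group and is bonded to C4. C7 bears a hydrogen and is bonded to C2. C4 therefore has a substituted ring carbon on each side, C1 and C5, while C2 has one, C8, beside the unsubstituted C7. The arene carries these three groups on the same carbons, the two cyano groups on the neighbouring atoms C1 and C8.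

How far a bond has come means the share that it has made of its change in Wiberg bond order between the path's two ends; energies are electronic, at B3LYP-D3(BJ)/def2-SVP, in the gas phase, counted from the minimum at the reactant end of the path. The barrier comes to 31.2 kcal/mol, the reaction energy to 0.0 kcal/mol. At the saddle point C2-C10 measures 2.13 Å (bond order 0.45) and C4-C11 measures 2.11 Å (bond order 0.46).

There the two breaking bonds have come 52% of their way on the mean; in its class, 125 steps computed alike, the median is 51% and eight of ten lie between 49% and 53%: this step lies at the upper edge of that span, within a point of its end. Halved at the median of their reaction energies, -4.9 kcal/mol, these steps show a median of 50% at the saddle points of the more downhill half and of 52% in the other half: in this class the bonds have come less far at the saddle points of the more downhill steps; this step is of the less downhill half. Beside two other classes computed alike, from the most downhill on, each with its median reaction energy and the median of how far the bonds have come at its saddle points: a Diels-Alder reaction with an alkyne as the dienophile, 78 steps: -54.9 kcal/mol, 29%; a rearrangement of an isocyanide to a nitrile, 195 steps: -19.3 kcal/mol, 61%; this step's class, 125 steps: -4.9 kcal/mol, 51%. Eight of ten or more of the steps of this step's class keep within 2 points of its median; allow for as much on a next step of the class; less far the more downhill that next step is.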